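`C[C:6](C)=[C:8]=O.C[C:4]#[C:2]c1ccco1`

Notes to self, one saddle point at several levels. Start from the drawing. C6 carries two methyl groups and is double-bonded to C8, and C8 carries the oxygen. In the other molecule C2 and C4 share a triple bond; C4 carries one methyl group, and C2 carries the furan ring directly.

The reaction as drawn: `C[C:6](C)=[C:8]=O.C[C:4]#[C:2]c1ccco1>>C[C:6]1(C)[C:8](=O)[C:2](c2ccco2)=[C:4]1C`

Two bonds form, C6-C4 and C8-C2. C6-C8 drops to a single bond. The triple bond C2-C4 ends up drawn as a double bond. The product holds a four-membered ring of C6, C8, C2 and C4, with the furan ring on C2, the methyl group on C4 and both methyl groups on C6. The carbon-oxygen double bond stays drawn as it was.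

The step drawn here, read from left to right, is a [2+2] cycloaddition of a ketene with an alkyne to a cyclobutenone.

The saddle point and the minima on both sides were optimised at B3LYP-D3(BJ)/def2-SVP. Every other level in these notes is a single point on those geometries. What is open: how high is the barrier to this step at each level, how far apart do the levels lie, and how far does the reaction energy differ from level to level?

What follows is electronic energy at B3LYP-D3(BJ)/def2-SVP in the gas phase wherever nothing else is named, with each barrier counted from the separated molecules.

Shifts before barriers. Start with the dispersion term of the geometry's own level: at B3LYP-D3(BJ)/def2-SVP, in electronic energy, the D3(BJ) dispersion term lowers the barrier, counted from the separated molecules, by 7.9 kcal/mol. Next come two levels that share a basis set. For one of them, set against B3LYP-D3(BJ)/def2-SVP, B3LYP/6-31G(d)//B3LYP-D3(BJ)/def2-SVP raises the barrier, counted from the separated molecules, by 6.1 kcal/mol, both in electronic energy in the gas phase. For its partner, set against B3LYP-D3(BJ)/def2-SVP, M06-2X/6-31G(d)//B3LYP-D3(BJ)/def2-SVP raises the barrier, counted from the separated molecules, by 4.3 kcal/mol, both in electronic energy in the gas phase. Then a different functional on the geometry's own basis set: set against B3LYP-D3(BJ)/def2-SVP, PBE0-D3(BJ)/def2-SVP//B3LYP-D3(BJ)/def2-SVP lowers the barrier, counted from the separated molecules, by 2.3 kcal/mol, both in electronic energy in the gas phase. Last, a level that differs in functional and in basis set: set against B3LYP-D3(BJ)/def2-SVP, ωB97X-D/def2-TZVP//B3LYP-D3(BJ)/def2-SVP raises the barrier, counted from the separated molecules, by 6.2 kcal/mol, both in electronic energy in the gas phase.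

Now the barriers themselves, in the same order of levels. The geometry's own level comes out with a 19.1 kcal/mol barrier in electronic energy above the separated molecules at B3LYP-D3(BJ)/def2-SVP in the gas phase. The counterpart level minus the dispersion term shows a 27.0 kcal/mol barrier in electronic energy above the separated molecules at B3LYP/def2-SVP//B3LYP-D3(BJ)/def2-SVP in the gas phase. The pair sharing a basis set opens with a 25.2 kcal/mol barrier in electronic energy above the separated molecules at B3LYP/6-31G(d)//B3LYP-D3(BJ)/def2-SVP in the gas phase. Its second member has a 23.4 kcal/mol barrier in electronic energy above the separated molecules at M06-2X/6-31G(d)//B3LYP-D3(BJ)/def2-SVP in the gas phase. Next in line stands a 16.8 kcal/mol barrier in electronic energy above the separated molecules at PBE0-D3(BJ)/def2-SVP//B3LYP-D3(BJ)/def2-SVP in the gas phase. The calculation closes the series with a 25.3 kcal/mol barrier in electronic energy above the separated molecules at ωB97X-D/def2-TZVP//B3LYP-D3(BJ)/def2-SVP in the gas phase.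

Now the far end of the step, the cyclobutenone against its two starting molecules, in that order again. The geometry's own level carries a reaction energy in electronic energy between the separate, relaxed molecules of the two sides at B3LYP-D3(BJ)/def2-SVP in the gas phase that comes to -49.5 kcal/mol. Its counterpart minus the dispersion term has a reaction energy in electronic energy between the separate, relaxed molecules of the two sides at B3LYP/def2-SVP//B3LYP-D3(BJ)/def2-SVP in the gas phase that comes to -41.8 kcal/mol. The pair sharing a basis set opens with a reaction energy in electronic energy between the separate, relaxed molecules of the two sides at B3LYP/6-31G(d)//B3LYP-D3(BJ)/def2-SVP in the gas phase that comes to -42.6 kcal/mol. Its second member shows a reaction energy in electronic energy between the separate, relaxed molecules of the two sides at M06-2X/6-31G(d)//B3LYP-D3(BJ)/def2-SVP in the gas phase that comes to -50.1 kcal/mol. Next stands a reaction energy in electronic energy between the separate, relaxed molecules of the two sides at PBE0-D3(BJ)/def2-SVP//B3LYP-D3(BJ)/def2-SVP in the gas phase that comes to -58.4 kcal/mol. The series ends on a reaction energy in electronic energy between the separate, relaxed molecules of the two sides at ωB97X-D/def2-TZVP//B3LYP-D3(BJ)/def2-SVP in the gas phase that comes to -48.3 kcal/mol.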